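`N#CC[N:2]=[N+:3]=[N-:5].CO[CH:7]=[CH2:6]>>CO[C@@H:7]1[N:2](CC#N)[N:3]=[N:5][CH2:6]1`

Two molecules are drawn: an azide whose substituted nitrogen carries a cyanomethyl group, and a vinyl ether with a methoxy group on one alkene carbon. In the product a five-membered ring holds three nitrogens and two carbons. Two bonds form, N2-C7 and N5-C6. As for names, partner A is `N#CC[N:2]=[N+:3]=[N-:5]`, which bears N2, N3 and N5, and partner B is `[CH2:6]=[CH:7]OC`, which bears C6 and C7.

Where the path begins, the two partners lie side by side in one complex.

Reactant end of the path, transition state, product end: in that order, the labelled atoms' IAO charges, at B3LYP-D3(BJ)/def2-SVP, in e: N2 -0.29, -0.27, -0.13; N3 0.34, 0.16, -0.03; N5 -0.16, -0.15, -0.18; C7 0.07, 0.12, 0.15; C6 -0.39, -0.35, -0.20.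

N3 is the middle nitrogen of the azide, drawn with a formal positive charge between N2 and N5. By the computed charges, on the way to the transition state N3 has become more negative by 0.18 e: the largest such shift among the labelled atoms.

The vinyl ether brings its methoxy group and its carbon-carbon double bond to the ring of five reacting atoms. Counted over the whole molecule, partner B as a whole bears a net charge of +0.19 e at the transition state: it has given up that much negative charge to the other partner.

Bond by bond, the Wiberg order (IAO basis, at B3LYP-D3(BJ)/def2-SVP) at the reactant end of the path, the transition state, the product end: N2-C7 0.00, 0.24, 0.95; N5-C6 0.00, 0.41, 1.00; N2-N3 1.51, 1.38, 1.12; C7-C6 1.87, 1.46, 0.97; N3-N5 2.33, 2.06, 1.82.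

C6 is the unsubstituted methylene end of the alkene and meets N5, the terminal nitrogen of the azide. C7 bears the methoxy group and meets N2, the nitrogen that carries the cyanomethyl group. In the calculation, among the bonds that form or break the one furthest along at the transition state is N5-C6, which forms, at 42% of its change in bond order; the one least far along is N2-C7, which forms, at 25%.

A synchronicity of 1 would mean that the bonds that form or break (N2-C7 and N5-C6) have all gone through the same share of their change in bond order at the transition state; it is 0.76, and the bonds that only change their order are not counted in it.

Added up over the changing bonds that end at one atom, the Wiberg orders at the reactant end of the path, at the transition state and at the product end come to: N3 (N2-N3 and N3-N5): 3.84, 3.44, 2.94, at the transition state neither lowest nor highest by as much as 0.10.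

For the closing of the ring from the azide and the vinyl ether, the calculation yields a barrier in electronic energy above the separated molecules at ωB97M-V/def2-TZVP//B3LYP-D3(BJ)/def2-SVP in the gas phase that comes to 17.4 kcal/mol.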